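`O=[c:1]1[o:9][c:2](-c2ccccc2)[n:8][n:5]1-c1ccc(F)cc1`

Notes to self, read from the drawing first: a phenyl group sits on C2, a fluorophenyl group on N5 and a carbonyl oxygen on C1, all in the ring of `O=[c:1]1[o:9][c:2](-c2ccccc2)[n:8][n:5]1-c1ccc(F)cc1>>O=[C:1]=[O:9].Fc1ccc([N-:5][N+:8]#[C:2]c2ccccc2)cc1`. O9 links C1 to C2, and N8 links C2 to N5. Two ring bonds break, C2-O9 and N5-C1. C1 leaves with both oxygens as carbon dioxide. The rest is drawn with a triple bond between N8 and C2, a positive charge on N8 and a negative charge on N5.

The step drawn here, read from left to right, is a loss of carbon dioxide from a 1,3,4-oxadiazol-2(3H)-one to a nitrile imine.

The forecaster pictured C2-O9 and N5-C1 stretching at once while C2-N8 shortened toward a triple bond. It reasoned that this reorganisation would cost energy. The forecaster argued that both aryl rings would delocalize the developing dipole. It thought that the fluorine would help stabilise negative charge on N5. The forecaster reasoned that the departure of carbon dioxide would ease the barrier as well. The forecaster judged the barrier from this balance of cost and help.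

For the overall energy, the forecaster expected the products to lie above the reactant. It reasoned that the ring's stabilisation and two strong ring bonds would be traded for one pi bond in carbon dioxide and the triple bond between C2 and N8. It thought that the nitrile imine would be a high-energy dipole that would outweigh the stability of carbon dioxide.

Now the climb itself. Energies are given in electronic energy at ωB97M-V/def2-TZVP//B3LYP-D3(BJ)/def2-SVP in the gas phase, unless something else is named, and a barrier is counted from the reactant at its lowest located minimum. The calculation finds a barrier in electronic energy above the reactant at its lowest located minimum at ωB97M-V/def2-TZVP//B3LYP-D3(BJ)/def2-SVP in the gas phase that comes to 60.4 kcal/mol. The blind forecast of 38.0 kcal/mol for the barrier in electronic energy above the reactant at its lowest located minimum at ωB97M-V/def2-TZVP//B3LYP-D3(BJ)/def2-SVP in the gas phase came out 22.4 kcal/mol too low.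

Next come the other kinds of energy, one at a time. With zero-point energy the step shows a barrier in electronic energy with zero-point energy above the reactant at its lowest located minimum at ωB97M-V/def2-TZVP//B3LYP-D3(BJ)/def2-SVP in the gas phase that comes to 57.1 kcal/mol. Enthalpy brings a barrier in enthalpy above the reactant at its lowest located minimum at ωB97M-V/def2-TZVP//B3LYP-D3(BJ)/def2-SVP in the gas phase that comes to 57.8 kcal/mol. The free energy of activation is the difference in Gibbs free energy between the saddle point and the reactant, the quantity that enters the rate expression of transition state theory. The harmonic treatment gives a barrier in free energy (harmonic, 1 atm) above the reactant at its lowest located minimum at ωB97M-V/def2-TZVP//B3LYP-D3(BJ)/def2-SVP in the gas phase that comes to 55.2 kcal/mol. With low modes after Grimme the step carries a barrier in free energy (low modes after Grimme, 1 atm) above the reactant at its lowest located minimum at ωB97M-V/def2-TZVP//B3LYP-D3(BJ)/def2-SVP in the gas phase that comes to 55.9 kcal/mol. Switching the standard state, the harmonic treatment arrives at a barrier in free energy (harmonic, 1 M) above the reactant at its lowest located minimum at ωB97M-V/def2-TZVP//B3LYP-D3(BJ)/def2-SVP in the gas phase that comes to 55.2 kcal/mol. The Grimme treatment arrives at a barrier in free energy (low modes after Grimme, 1 M) above the reactant at its lowest located minimum at ωB97M-V/def2-TZVP//B3LYP-D3(BJ)/def2-SVP in the gas phase that comes to 55.9 kcal/mol.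

Where does the step lead? The path starts with a 36.9 kcal/mol reaction energy in electronic energy between the minima at the two ends of the path at B3LYP-D3(BJ)/def2-SVP in the gas phase. It also carries a 43.9 kcal/mol reaction energy in electronic energy between the minima at the two ends of the path at ωB97M-V/def2-TZVP//B3LYP-D3(BJ)/def2-SVP in the gas phase. The step closes with a 49.0 kcal/mol reaction energy in electronic energy between the separate, relaxed molecules of the two sides at ωB97M-V/def2-TZVP//B3LYP-D3(BJ)/def2-SVP in the gas phase. The blind forecast of 19.0 kcal/mol for the reaction energy in electronic energy between the separate, relaxed molecules of the two sides at ωB97M-V/def2-TZVP//B3LYP-D3(BJ)/def2-SVP in the gas phase came out 30.0 kcal/mol too low.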